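The groups beside the turning bond are read first in `c1(ccc(Br)cc1)-c1[cH:7][c:4]([c:2](C#N)c(n1C=O)=O)-[c:1]1[cH:5]cc[n:6]1[CH3:8]`, case A, where a pyridone ring meets a pyrrole ring, and in `c1c[cH:15][c:13](-[c:12]2[cH:14]c(N(Cc3cncn3C)Cc3cccc(c3)C#N)cc[c:16]2[C:10]#N)[c:17]([CH3:18])c1`, case B, where a benzene ring carrying a cyano group meets a benzene ring carrying a methyl group. Next to the axis of case A, C2 bears a cyano group, C7 bears a hydrogen, N6 bears a methyl group and C5 bears a hydrogen. Of the four atoms beside the axis of case B, C16 bears a cyano group, C14 bears a hydrogen, C17 bears a methyl group and C15 bears a hydrogen. The origin of the geometries and energies is a neural network potential named OrbMol v2. Alike at both axes is the set of neighbours: a cyano group, a methyl group and hydrogen on the remaining positions. The rings differ: in case A the methyl group stands on the ring nitrogen N6 of the pyrrole, whereas in case B it stands on the ring carbon C17. Each shows a biaryl-type turn through the plane. All bonds persist in either motion, and start and end carry one drawing. Each turn has a passage on either side of the axis, where a group of one ring meets a group of the other.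

In case A, C2 also adjoins the ring carbonyl carbon, and C7 adjoins the carbon bearing the bromophenyl ring. At the saddle point N6 of case A faces C7 and C5 faces C2. The twist about C1-C4 of case A is about 40° at the start, 2° at the saddle point and about 40° at the end. Where N6 of case A passes C7, the nearest approach is H8···H7 at 2.00 Å. The measure is gas-phase electronic energy, from the first minimum. The turn costs a climb of 4.5 kcal/mol to the saddle point for case A. One starting conformer of each molecule was followed. End minus start of case A comes to 0.3 kcal/mol, and the two count as level. The potential stands in for ωB97M-V with def2-TZVPD.

In case B, C14 lies between C12 and the ring carbon bearing the amine nitrogen. At the transition state C17 of case B faces C14 and C15 faces C16. At the start the twist about C13-C12 of case B is about 60°, at the saddle point 1°, at the end about 65°. At the transition state the torsion angle C17-C13-C12-C16 of case B comes to 179°. Where C17 of case B passes C14, the nearest approach is H18···H14 at 1.89 Å. Where C15 of case B passes C16, the nearest approach is H15···C10 at 2.04 Å. C13-C12 of case B moves from 1.49 Å through 1.51 Å at the saddle point to 1.49 Å. The angle C13-C12-C14 of case B stays at 120° throughout. Passage over the top takes a climb of 13.6 kcal/mol to the saddle point for case B. The end of case B lies at 0.2 kcal/mol against the start, which counts as level. Each molecule has a single computed transition state here, and more may exist. Set side by side, the two climbs give a single comparison. Case B has the higher barrier, 9.1 kcal/mol above that of case A. Away from the axis, case A carries a formyl group and a bromophenyl ring, and case B carries a methylimidazole unit and a cyanobenzyl group on its amine nitrogen. These are different molecules, so a gap in barrier need not come from the axis alone.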